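The groups at the reacting atoms can be read off the drawn reaction, `N#Cc1ccc([C@@H:3]2[CH2:8][C:4](=O)[O:6]2)cc1>>N#Cc1ccc([CH:3]=[CH2:8])cc1.O=[C:4]=[O:6]`. C3 carries one hydrogen and a benzene ring, and that ring bears a cyano group in the position para to C3. C3 is also the one stereocentre of the reactant. C8, next to it, is a methylene carbon with two hydrogens and no further substituent. C4 is the carbonyl carbon of the lactone: it is bonded to C8, to the ring oxygen O6 and to a carbonyl oxygen outside the ring, which bears no label. O6 links C4 back to C3. The reactant `N#Cc1ccc([C@@H:3]2[CH2:8][C:4](=O)[O:6]2)cc1` therefore holds a four-membered ring of C3, C8, C4 and O6, a cyclic ester with its aryl group on the carbon bound to the ring oxygen. The step drawn here, read from left to right, is a loss of carbon dioxide from a beta-lactone ([2+2] cycloreversion to an alkene). Two bonds of the ring break, C8-C4 and C3-O6, and these two stand opposite each other in the ring. The other two ring bonds stay in place: C8-C3 rises to a double bond, and O6-C4 rises to a double bond. The ring thus opens into two molecules. C3 and C8 leave as the alkene `[CH2:8]=[CH:3]c1ccc(C#N)cc1`, in which C8 has become a methylene end and C3 still holds its hydrogen and the benzene ring. The stereocentre at C3 is gone in this product. The benzene ring and its cyano group appear in the product as they were drawn in the reactant, and none of their bonds stands among those that change. C4 and O6 leave with the carbonyl oxygen as carbon dioxide, `O=[C:4]=[O:6]`, in which C4 is doubly bonded to both oxygens. The drawn change thus touches the four ring atoms C3, C8, C4 and O6, and the aryl group stands on one of them, C3, while C8 bears hydrogens alone. At B3LYP-D3(BJ)/def2-SVP in the gas phase: electronic energies, counted from the minimum at the reactant end of the path; a bond's progress is the share made of its change in Wiberg bond order between the path's two ends. The step has a barrier of 34.0 kcal/mol and a reaction energy of -16.9 kcal/mol. The saddle point has C8-C4 at 1.73 Å (bond order 0.62) and C3-O6 at 2.22 Å (bond order 0.17). On the mean the two breaking bonds have come 58% of their way at the saddle point; the 142 steps of its class computed alike show a median of 59%, eight of ten between 57% and 60%: this step lies at the lower edge of that span, within a point of its end. These steps split at their median reaction energy, -14.7 kcal/mol: the more downhill half has its saddle points at a median of 59%, the other half at 59%: within a point of each other: in this class the two halves do not part; this step is of the more downhill half. Three classes, computed alike and ordered by their median reaction energies, each with that median and, behind it, the median of how far the bonds have come at its saddle points: a 1,3-dipolar cycloaddition of an azomethine ylide to an alkyne, 123 steps: -67.2 kcal/mol, 21%; this step's class, 142 steps: -14.7 kcal/mol, 59%; a cheletropic loss of sulfur dioxide from a 3-sulfolene to a diene, 408 steps: +1.1 kcal/mol, 54%. In 0 of every 100 steps of this step's class the bond that stands in C8-C4's place is further along at the saddle point than the one in C3-O6's, in 98 the other way round; in 2 the two are level or no call can be made; in this step C3-O6 is the further along. In this step's class the bonds have come within 2 points of the class's median in eight of ten or more of the steps: so much to allow for on a next step of the class. With the geometries unchanged, a better level, ωB97M-V/def2-TZVP, gives this step a barrier of 41.2 kcal/mol. At ωB97M-V/def2-TZVP the median reaction energy for the cheletropic loss of sulfur dioxide from a 3-sulfolene to a diene would be about +14 kcal/mol in place of +1.1 kcal/mol.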